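`[CH3:6][OH:7].COC[C:8](C(OC)OC)=[O:1]`

Two bonds have to be made, H6-C8 and H7-O1, and two have to be broken, H6-C6 and O7-H7, in `[CH3:6][OH:7].COC[C:8](C(OC)OC)=[O:1]>>[CH2:6]=[O:7].COC[C@H:8](C(OC)OC)[OH:1]`. As drawn, from left to right, this step is an uncatalysed transfer of two hydrogens from an alcohol to a carbonyl group. On the left stands the alcohol `[CH3:6][OH:7]`, whose carbon C6 carries the oxygen O7, and beside it the ketone `COC[C:8](=[O:1])C(OC)OC`, whose carbon C8 carries the oxygen O1. C8 sits between a methoxymethyl arm and a carbon bearing two methoxy groups. H6 leaves C6 and goes to C8, and H7 leaves O7 and goes to O1. C6-O7 rises to a double bond, which gives `C=O`; C8-O1 drops to a single bond, which gives the alcohol `COC[C@@H:8]([OH:1])C(OC)OC`, with C8 now a stereocentre. The carbon frames of both partners stay as drawn: no carbon-carbon bond is touched, and the methoxy groups take no part in the drawn change. Anyone planning with a ketone and an alcohol like these wants two answers: what the step costs, and how the four bonds share the work.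

For the path, energies are given in electronic energy at B3LYP-D3(BJ)/def2-SVP in the gas phase, unless something else is named, and a barrier is counted from the complex of the two partners. The charges are IAO charges and the bond orders are of Wiberg's kind, in the IAO basis. The atoms to watch are H6, drawn on C6, and H7, drawn on O7, with C8 and O1 as the atoms that receive them. 2% into the stretch of the path in which the bonds change, the electronic energy at B3LYP-D3(BJ)/def2-SVP in the gas phase stands at 8.0 kcal/mol above the complex of the two partners; H6-C8 is 1.96 Å long (bond order 0.04), H7-O1 is 1.67 Å long (0.10), H6-C6 is 1.11 Å long (0.90), O7-H7 is 0.98 Å long (0.77).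

Where on the path does the top of the climb lie? The transition state lies at 45% of the stretch of the path in which the bonds change. How high is that transition state? The calculation gives a barrier in electronic energy above the complex of the two partners at B3LYP-D3(BJ)/def2-SVP in the gas phase that comes to 28.2 kcal/mol. Beside it stands a barrier in electronic energy above the complex of the two partners at ωB97M-V/def2-TZVP//B3LYP-D3(BJ)/def2-SVP in the gas phase that comes to 34.0 kcal/mol. How far have the four bonds come there, on the whole? The four forming and breaking bonds have made 51% of their change in bond order at the transition state, on average: by that measure (under 40% early, over 60% late) it is central; where it lies on the way, in per cent of the stretch, is another measure.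

How do the two bonds at H6 compare at the transition state? H6-C6 and H6-C8 are about equally far along at the transition state. And the two bonds at H7? At the transition state, H7-O1 and O7-H7 are about equally far along. What about O7-H7 against H6-C8? O7-H7 and H6-C8 are about equally far along at the transition state. Do H7-O1 and H6-C8 change together or one after the other? Along the path H7-O1 and H6-C8 change together. The path has a single stage.

Now look again at H6, between C6 and C8, and at H7, between O7 and O1. 98% into the stretch of the path in which the bonds change, the electronic energy at B3LYP-D3(BJ)/def2-SVP in the gas phase stands at 12.5 kcal/mol above the complex of the two partners; H6-C8 is 1.11 Å long (bond order 0.86), H7-O1 is 0.98 Å long (0.79), H6-C6 is 1.85 Å long (0.07), O7-H7 is 1.77 Å long (0.08). The point at 98% of that stretch is not the path's end: its energy stands 10.0 kcal/mol above the minimum at the product end of the path. Next comes a reaction energy in electronic energy between the minima at the two ends of the path at B3LYP-D3(BJ)/def2-SVP in the gas phase that comes to 2.5 kcal/mol.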